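The question is how high the barrier of the step `CC/[N:9]=[C:4](\c1ccoc1)[N:3](C)[C:1](C)=O>>CC[N:9](/[C:4](c1ccoc1)=[N:3]/C)[C:1](C)=O` stands, how long the two changing bonds to C1 are at the transition state, and what that transition state looks like.

The forecaster saw the drawn structures, the bonds that change, the level and the medium, and it saw no number of the calculation. In the reactant `CC/[N:9]=[C:4](\c1ccoc1)[N:3](C)[C:1](C)=O`, C1 is the carbonyl carbon of an acetyl group on N3, and N3 also bears a methyl group. N3 is bonded to C4, which bears a furan ring and is double-bonded to N9, and N9 bears an ethyl group. In the product `CC[N:9]([C:1](C)=O)/[C:4](=[N:3]/C)c1ccoc1`, the acetyl group stands on N9 and the double bond lies between C4 and N3. So C1-N9 forms and C1-N3 breaks, N3-C4 rises to a double bond and C4-N9 drops to a single bond. As drawn, from left to right, this step is a 1,3-shift of an acyl group between the two nitrogens of an amidine.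

The forecaster pictured C1 partly bonded to both nitrogens at once in a small cyclic arrangement. The lone pair on N9 should act as the nucleophile, and N3 should leave with its bond to C4 taking on double-bond character. The carbonyl oxygen should take up electron density at that moment. The forecaster reasoned that the small ring would force poor orbital overlap and that the barrier would pay for it. The forecaster argued that reactant and product differed only by a swap of ethyl for methyl on the acylated nitrogen. It concluded that the step should be essentially thermoneutral. The transition state should therefore be nearly symmetric and central. The breaking C1-N3 and the forming C1-N9 should come out almost equal in length.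

The energies are the place to begin. Energies are given in free energy (low modes after Grimme, 1 atm) at ωB97M-V/def2-TZVP//B3LYP-D3(BJ)/def2-SVP in the gas phase, unless something else is named, and a barrier is counted from the minimum at the reactant end of the path. The step as drawn comes with a reaction energy of -0.4 kcal/mol in free energy (low modes after Grimme, 1 atm) between the minima at the two ends of the path at ωB97M-V/def2-TZVP//B3LYP-D3(BJ)/def2-SVP in the gas phase. For the climb to the saddle point, the barrier in free energy (low modes after Grimme, 1 atm) above the minimum at the reactant end of the path in the gas phase, always with the saddle point and the minima on both sides as optimised at B3LYP-D3(BJ)/def2-SVP, comes to 28.0 kcal/mol at B3LYP-D3(BJ)/def2-SVP, 27.8 kcal/mol at B3LYP/6-31G(d), 28.8 kcal/mol at B3LYP-D3(BJ)/6-31G(d), 26.3 kcal/mol at PBE0-D3(BJ)/def2-TZVP and 29.3 kcal/mol at ωB97M-V/def2-TZVP. The blind forecast of 29.0 kcal/mol for the barrier in free energy (low modes after Grimme, 1 atm) above the minimum at the reactant end of the path at ωB97M-V/def2-TZVP//B3LYP-D3(BJ)/def2-SVP in the gas phase was 0.3 kcal/mol too low, which counts as a hit.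

The medium enters next. Going from the gas phase to the SMD (solvation model based on density) continuum model of toluene at B3LYP-D3(BJ)/def2-SVP, in electronic energy, lowers the barrier, counted from the reactant at its lowest located minimum, by 1.5 kcal/mol. Going from the gas phase to the SMD (solvation model based on density) continuum model of acetonitrile at B3LYP-D3(BJ)/def2-SVP, in electronic energy, lowers the barrier, counted from the reactant at its lowest located minimum, by 2.4 kcal/mol.

Now the geometry of the saddle point, beginning with the bond that breaks. The optimised structures have a C1-N3 distance of 1.40 Å at the reactant end of the path and a C1-N3 distance of 1.77 Å at the transition state. The forecast of 1.97 Å for C1-N3 was 0.20 Å too long. On the side of the bond that forms, the calculation has a C1-N9 distance of 1.39 Å at the product end of the path and a C1-N9 distance of 1.65 Å at the transition state. The forecast of 1.98 Å for C1-N9 was 0.33 Å too long. C1-N9 at the transition state, 1.65 Å, is shorter than C1-N3, 1.77 Å.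

What remains is the look of the transition state, and for that the electrons count. Charges are IAO charges and bond orders are Wiberg bond orders in the IAO basis, at B3LYP-D3(BJ)/def2-SVP. The saddle point carries a bond order of 0.66 for C1-N9 at the transition state and a bond order of 0.54 for C1-N3. Around C4, the same structure has a bond order of 1.40 for N3-C4 and a bond order of 1.38 for C4-N9. The charges on the reacting atoms come in here. The nitrogen that receives the acetyl group has -0.31 e on N9 at the reactant end of the path and -0.22 e on N9 at the transition state. The nitrogen that releases it has -0.19 e on N3 at the reactant end of the path and -0.27 e on N3 at the transition state. The carbonyl carbon has 0.43 e on C1 at the reactant end of the path and 0.45 e on C1 at the transition state.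

How far have the bonds come? C1-N9 stands at 58% of its change in bond order, and C1-N3 stands at 53% of its change in bond order. The two forming and breaking bonds have made 55% of their change in bond order on average. The pair of bonds has a synchronicity of 0.96 at the transition state. The blind forecast that the transition state would be central holds: this is a central transition state.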